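I start with the drawing: `[N-:4]=[N+:1]=[O:9].CC(C)C[CH:3]=[C:6](C)C>>CC(C)C[C@@H:3]1[N:4]=[N:1][O:9][C:6]1(C)C`. C6 carries two methyl groups. C3 carries one hydrogen and an isobutyl group. On the other partner, N4 is the end nitrogen with the formal negative charge, N1 is the central nitrogen with the formal positive charge, and O9 is the other end atom. C3 and C6 share a double bond. I connect the ends next. Two bonds form: N4-C3 and O9-C6. C6-C3 drops to a single bond. O9-N1 drops to a single bond. As drawn, from left to right, this step is a 1,3-dipolar cycloaddition of nitrous oxide to an alkene.

Now the calculation. At the saddle point, C3, N4, N1, O9 and C6 form a ring of five atoms. That saddle point and the minima on both sides were optimised at B3LYP-D3(BJ)/def2-SVP. Every other level is a single point on those geometries. I keep the structures fixed and put my questions. How high is the barrier at each level? Where does the reaction energy stand at each level? How far does each barrier lie from the one at the geometry's own level?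

I fix the convention: what follows is electronic energy at B3LYP-D3(BJ)/def2-SVP in the gas phase wherever nothing else is named, with each barrier counted from the separated molecules. For the step itself, the calculation gives a barrier of 22.3 kcal/mol above the separated molecules, in electronic energy at B3LYP-D3(BJ)/def2-SVP in the gas phase. I change the basis set next, and on those same geometries I find a barrier of 25.7 kcal/mol above the separated molecules, in electronic energy at B3LYP-D3(BJ)/def2-TZVP//B3LYP-D3(BJ)/def2-SVP in the gas phase. Then I change to another functional on the original basis set, which yields a barrier of 23.2 kcal/mol above the separated molecules, in electronic energy at PBE0-D3(BJ)/def2-SVP//B3LYP-D3(BJ)/def2-SVP in the gas phase. The last single point, with another functional and another basis set, comes out as a barrier of 25.7 kcal/mol above the separated molecules, in electronic energy at M06-2X/6-31G(d)//B3LYP-D3(BJ)/def2-SVP in the gas phase.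

Now the two ends of the step. I begin again with the geometry's own level, and I find a reaction energy between the separate, relaxed molecules of the two sides, in electronic energy at B3LYP-D3(BJ)/def2-SVP in the gas phase that comes to -9.4 kcal/mol. The changed basis set brings a reaction energy between the separate, relaxed molecules of the two sides, in electronic energy at B3LYP-D3(BJ)/def2-TZVP//B3LYP-D3(BJ)/def2-SVP in the gas phase that comes to -5.3 kcal/mol. The second functional brings a reaction energy between the separate, relaxed molecules of the two sides, in electronic energy at PBE0-D3(BJ)/def2-SVP//B3LYP-D3(BJ)/def2-SVP in the gas phase that comes to -13.9 kcal/mol. The last single point brings a reaction energy between the separate, relaxed molecules of the two sides, in electronic energy at M06-2X/6-31G(d)//B3LYP-D3(BJ)/def2-SVP in the gas phase that comes to -19.6 kcal/mol.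

Back to the barrier, level by level, in the same order. What does the change of basis set do? In electronic energy in the gas phase, the change from B3LYP-D3(BJ)/def2-SVP to B3LYP-D3(BJ)/def2-TZVP//B3LYP-D3(BJ)/def2-SVP raises the barrier, counted from the separated molecules, by 3.4 kcal/mol. What comes with the second functional? In electronic energy in the gas phase, the change from B3LYP-D3(BJ)/def2-SVP to PBE0-D3(BJ)/def2-SVP//B3LYP-D3(BJ)/def2-SVP moves the barrier, counted from the separated molecules, by 0.9 kcal/mol, which counts as about the same. One level remains. In electronic energy in the gas phase, the change from B3LYP-D3(BJ)/def2-SVP to M06-2X/6-31G(d)//B3LYP-D3(BJ)/def2-SVP raises the barrier, counted from the separated molecules, by 3.4 kcal/mol. Outside that comparison, ωB97M-V/def2-TZVP, which benchmarks usually find more accurate, gives this step a barrier of 27.8 kcal/mol and a reaction energy of -14.7 kcal/mol on the same geometries.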